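Look first at what surrounds the boron in `C[B:8](C)[C@@H:7]1[CH:9]=[CH:6][CH:4]=[C:3]1c1ccccc1`. The dimethylboryl group is bonded to C7, a ring carbon that also bears one hydrogen. One neighbour of C7 is C9, which bears only a hydrogen. The other neighbour is C3, which carries the phenyl group. The ring has five carbons and two double bonds. C9 is double-bonded to C6, and C3 is double-bonded to C4.

Where can the boron go? One path is the shift away from the group: `C[B:8](C)[C@@H:7]1[CH:9]=[CH:6][CH:4]=[C:3]1c1ccccc1>>C[B:8](C)[C@H:9]1[CH:7]=[C:3](c2ccccc2)[CH:4]=[CH:6]1`. Here B8-C9 forms and B8-C7 breaks. C7-C3 and C6-C4 each rise to a double bond. C9-C6 and C4-C3 each drop to a single bond. The rival path is the shift onto the substituted carbon: `C[B:8](C)[C@H:7]1[CH:9]=[CH:6][CH:4]=[C:3]1c1ccccc1>>C[B:8](C)[C@@:3]1(c2ccccc2)[CH:7]=[CH:9][CH:6]=[CH:4]1`. Here B8-C3 forms and B8-C7 breaks. C7-C9 and C4-C6 each rise to a double bond. C3-C4 and C6-C9 each drop to a single bond. In that product C3 bears both the boron and the phenyl group. Both paths break the same bond and differ in the carbon that receives the boron. The reactants drawn for the two paths are mirror images, but either enantiomer can take either path.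

What should the phenyl group do to this fork? The forecaster pictured the boron bridging the old and the new carbon in both transition states. It reasoned that the other three ring carbons would share the remaining pi electrons as an allyl-anion-like fragment. On the shift away from the group those three carbons would be C3, C4 and C6, and the phenyl ring on C3 should spread the negative charge and lower that transition state. On the shift onto the substituted carbon the phenyl would sit on a bridged carbon, where it could not conjugate with the fragment. The forecaster argued that the product of that path would also take the phenyl out of conjugation with the diene. The forecaster expected that the shift away from the group would have the lower barrier. The forecaster also guessed a size for the gap.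

Barriers are counted from the reactant at its lowest located minimum; unless something else is named they are given in electronic energy, in the gas phase, at ωB97M-V/def2-TZVP//B3LYP-D3(BJ)/def2-SVP. For the order of the two barriers, the blind forecast that the shift away from the group path would have the lower barrier holds: the barrier in electronic energy above the reactant at its lowest located minimum at ωB97M-V/def2-TZVP//B3LYP-D3(BJ)/def2-SVP in the gas phase on the shift onto the substituted carbon path, 7.4 kcal/mol, is higher than that on the shift away from the group path, 3.6 kcal/mol. Next comes the size of the gap. The blind forecast of 5.0 kcal/mol for the gap by which the shift away from the group path would lie below the other, both barriers taken in electronic energy above the reactant at its lowest located minimum at ωB97M-V/def2-TZVP//B3LYP-D3(BJ)/def2-SVP in the gas phase, came out 1.2 kcal/mol too large, which counts as a hit.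

How do the two paths stand in the calculation? There, the barrier in electronic energy above the reactant at its lowest located minimum at ωB97M-V/def2-TZVP//B3LYP-D3(BJ)/def2-SVP in the gas phase of the shift away from the group path lies 3.8 kcal/mol below that of the shift onto the substituted carbon path. On these barriers, the shift away from the group path is favoured over the shift onto the substituted carbon path, of the paths computed.

Next the transition states. By bond order is meant the Wiberg bond order in the IAO basis, at B3LYP-D3(BJ)/def2-SVP. Taking the path away from the phenyl group, the optimised structure has 1.75 Å for B8-C9 and 1.81 Å for B8-C7 at the transition state of the shift away from the group path. B8-C9 has covered 62% of the way to its product bond order, and B8-C7 has covered 52% of the way to its product bond order. The transition state of the shift away from the group path is central.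

The rival saddle point has 1.76 Å for B8-C3 and 1.88 Å for B8-C7 at the transition state of the shift onto the substituted carbon path. B8-C3 has covered 70% of the way to its product bond order, and B8-C7 has covered 62% of the way to its product bond order. The transition state of the shift onto the substituted carbon path is late.

What of the breaking bond across the pair? The share of its change in bond order that B8-C7 has made at the transition state of the shift onto the substituted carbon path, 62%, is larger than that at the transition state of the shift away from the group path, 52%.

The two products can also be set beside the reactant. The reaction energy in electronic energy between the separate, relaxed molecules of the two sides at ωB97M-V/def2-TZVP//B3LYP-D3(BJ)/def2-SVP in the gas phase on the shift onto the substituted carbon path, 5.9 kcal/mol, is higher than that on the shift away from the group path, 1.5 kcal/mol.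

One further pair of barriers remains. The barrier in electronic energy above the reactant at its lowest located minimum at B3LYP-D3(BJ)/def2-SVP in the gas phase on the shift away from the group path, 4.6 kcal/mol, is lower than that on the shift onto the substituted carbon path, 9.6 kcal/mol.

Does the B8-C7 distance at the transition state go along with the barrier here?

In this pair the lower barrier in electronic energy above the reactant at its lowest located minimum at ωB97M-V/def2-TZVP//B3LYP-D3(BJ)/def2-SVP in the gas phase goes with the shorter B8-C7 distance at the transition state.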